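At the reactant end of the path lies `CC(=O)OC[C@:6]1([Cl:1])[N:3]=[N:5]1`, an uncharged molecule built around a three-membered ring of C6, N3 and N5. N3 and N5 are joined to each other by a double bond, and each of them is joined to C6 by a single bond. C6 carries no hydrogen: its four neighbours are N3, N5, Cl1 and the methylene carbon of a side chain. From that methylene carbon the side chain runs through an oxygen atom to the carbonyl carbon of an ester group, which ends in a methyl group.

The reaction as drawn is `CC(=O)OC[C@:6]1([Cl:1])[N:3]=[N:5]1>>CC(=O)OC[C:6][Cl:1].[N:3]#[N:5]`. The step drawn here, read from left to right, is a loss of dinitrogen from a diazirine to a carbene. On the right of the arrow stand `CC(=O)OC[C:6][Cl:1]` and `[N:3]#[N:5]`, both uncharged as drawn. The drawing shows two bonds that break, C6-N3 and C6-N5, and none that forms. With both of them broken, the three-membered ring is lost. C6 is left with two neighbours, Cl1 and the methylene carbon, while N3 and N5 make up a separate molecule, drawn with a triple bond. The ester group and the methylene carbon keep all their drawn bonds on both sides of the arrow. The drawing gives the bonds and leaves the energies open.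

Unless something else is named, an energy here is an electronic energy at B3LYP-D3(BJ)/def2-SVP in the gas phase, and a barrier is counted from the minimum at the reactant end of the path. By bond order is meant the Wiberg bond order in the IAO basis, by charge the IAO charge. The atoms to look at on the way are C6, N3 and N5: at 4% of the stretch of the path in which the bonds change the electronic energy at B3LYP-D3(BJ)/def2-SVP in the gas phase is 14.7 kcal/mol above the minimum at the reactant end of the path, with C6-N3 at 1.51 Å (bond order 0.93), C6-N5 at 1.64 Å (0.85).

Where on the path does the transition state lie? The transition state lies at 36% of the stretch of the path in which the bonds change. How far have the bond changes come at the transition state? Judged by how far the bond changes have come at the transition state, 41% on average (under 40% early, over 60% late), the transition state is central; the per cent of the stretch says where it lies on the way, which is another measure. Along the path the bonds change in one stage. How high does the transition state stand? The calculation finds a barrier in electronic energy above the minimum at the reactant end of the path at B3LYP-D3(BJ)/def2-SVP in the gas phase that comes to 31.7 kcal/mol. Right beside it stands a barrier in electronic energy above the minimum at the reactant end of the path at ωB97M-V/def2-TZVP//B3LYP-D3(BJ)/def2-SVP in the gas phase that comes to 31.6 kcal/mol.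

C6-N3 and C6-N5 are the bonds to look at again on the far side of the transition state: at 74% of the stretch of the path in which the bonds change the electronic energy at B3LYP-D3(BJ)/def2-SVP in the gas phase is 20.2 kcal/mol above the minimum at the reactant end of the path, with C6-N3 at 2.22 Å (bond order 0.16), C6-N5 at 2.51 Å (0.11). The point at 74% of that stretch is not the path's end: its energy stands 11.9 kcal/mol above the minimum at the product end of the path. The step has an 8.3 kcal/mol reaction energy in electronic energy between the minima at the two ends of the path at B3LYP-D3(BJ)/def2-SVP in the gas phase.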